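Start from molecule A, `CC1(C)OC[C@H](NC(=O)[NH:1][c:5]2ccc[cH:2][c:7]2-[c:4]2[cH:3]ccc[c:8]2Cl)[C@H](c2ccccc2)O1`. At one end sits a six-membered ring with two oxygens, whose acetal carbon carries two methyl groups. A phenyl group sits on the ring carbon beside one oxygen, and the next ring carbon carries a urea chain. That chain ends at N1, which is bonded to C5 of a benzene ring, and the neighbouring carbon C7 is bonded to C4 of a second benzene ring with one chlorine. Next to the axis of molecule A, C5 bears a nitrogen substituent, C2 bears a hydrogen, C8 bears a chlorine and C3 bears a hydrogen. A neural network potential named OrbMol v2 yielded both energies and geometries.

Next comes molecule B, `CC(C)(C(=O)[N:10](C)[c:16]1cnc(N2CCC[C@@H](O)C2)[cH:18][c:12]1-[c:14]1[c:11]([Cl:13])ccc[cH:15]1)c1cc(C(F)(F)F)cc(C(F)(F)F)c1`. At its far end a phenyl ring with two trifluoromethyl groups sits on a carbon bearing two methyl groups. The carbonyl on that carbon leads to N10, which carries a methyl group and is bonded to C16 of a pyridine ring. A piperidine ring with a hydroxyl group sits on the pyridine carbon beside C18. C12 lies between C16 and C18 and is bonded to C14 of a benzene ring with one chlorine. Around C12-C14 of molecule B, C11 bears a chlorine, C15 bears a hydrogen, C16 bears a nitrogen substituent and C18 bears a hydrogen. Each shows the passage of two joined aromatic rings through a common plane.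

The flanking sets are alike: one chlorine, one nitrogen group and two hydrogens. The drawings part at the nitrogen-bearing ring, which is benzene with a urea nitrogen in molecule A and pyridine with a methylated amide nitrogen in molecule B.

Going through the plane brings C5 of molecule A past C3 and C2 past C8. N1-C5 of molecule A turns as well on the way. The twist of one ring against the other of molecule A moves from about 75° through 2° in the transition structure to about 75°. On the edge where C5 of molecule A faces C3, the closest contact at the saddle point is N1···H3 at 2.02 Å.

At the transition state C16 of molecule B faces C15 and C18 faces C11. The angle between the two ring planes of molecule B moves from about 50° through 2° at the saddle to about 85°. On the edge where C16 of molecule B faces C15, the closest contact at the saddle point is N10···H15 at 2.05 Å. Where C18 of molecule B passes C11, H18···Cl13 closes to 2.20 Å at the transition state.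

The zero is the starting minimum, with gas-phase electronic energy. The two paths crest at a saddle point 20.9 kcal/mol above the start for molecule A and at a saddle point 12.0 kcal/mol above the start for molecule B. Each barrier comes from one starting conformer only. The end of molecule A lies at 0.5 kcal/mol against the start, which counts as level. The potential aims to copy ωB97M-V in def2-TZVPD. Counted from the start, the final form of molecule B is 3.0 kcal/mol higher. That leaves 9.0 kcal/mol for the reverse step of molecule B. Each molecule has a single computed transition state here, and others may exist. C12-C14 of molecule B reads 1.51 Å in the transition state, against 1.49 Å before the turn and 1.49 Å after the turn. The barrier of molecule A is 8.9 kcal/mol higher than that of molecule B. Molecule A alone carries the ring with two oxygens, and molecule B alone carries the piperidine ring and the trifluoromethyl groups. These are different molecules, so a gap in barrier need not come from the axis alone.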